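`N#CC[N:5]=[N+:2]=[N-:4].CCC[CH:1]=[CH2:6]>>CCC[C@@H:1]1[N:4]=[N:2][N:5](CC#N)[CH2:6]1`

As drawn, an azide carrying a cyanomethyl group meets a terminal alkene carrying a propyl chain. Two bonds form, N5-C6 and N4-C1, and they close a ring of three nitrogen atoms and two carbon atoms in the product.

For the azide and the alkene, at the reactant end of the path the two partners lie side by side in one complex.

Reactant end of the path, transition state, product end: in that order, the labelled atoms' IAO charges, at B3LYP-D3(BJ)/def2-SVP, in e: N5 -0.29, -0.22, -0.12; N2 0.34, 0.19, -0.03; N4 -0.15, -0.14, -0.17; C6 -0.31, -0.26, -0.18; C1 -0.12, -0.12, -0.02.

N2 is the central nitrogen of the azide, drawn with a formal positive charge between its two nitrogen neighbours, and among the labelled atoms N2 has become more negative by 0.15 e on the way to the transition state, more than any other.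

The larger part of the shift in charge on the labelled atoms takes place after the transition state.

Again reactant end, transition state, product end of the path: the Wiberg orders (IAO basis, at B3LYP-D3(BJ)/def2-SVP) of the bonds that change: N5-C6 0.00, 0.32, 0.98; N4-C1 0.00, 0.34, 0.98; N5-N2 1.51, 1.38, 1.11; C6-C1 1.97, 1.57, 0.99; N2-N4 2.34, 2.14, 1.85.

N5-C6 joins the nitrogen that bears the cyanomethyl group to the methylene end of the alkene, and N4-C1 joins the terminal nitrogen of the azide to the carbon that bears the propyl chain. In the five-membered ring of reacting atoms, none of the bonds that form or break is clearly ahead at the transition state: each has gone through 32% to 34% of its change in bond order.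

Over the bonds that form or break (N5-C6 and N4-C1), and not over those that only change their order, the synchronicity at the transition state comes to 0.97; at 1 all of them would have gone through the same share of their change in bond order.

The Wiberg orders of an atom's own changing bonds, summed at the reactant end of the path, then at the transition state, then at the product end: N2 (N5-N2 and N2-N4): 3.85, 3.52, 2.96, with a value at the transition state that is neither its lowest nor its highest by as much as 0.10.

For the approach of the azide group to the carbon-carbon double bond the calculation gives a barrier of 17.6 kcal/mol in electronic energy above the separated molecules at ωB97M-V/def2-TZVP//B3LYP-D3(BJ)/def2-SVP in the gas phase.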